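`C=[C:5]([NH:7]N)[C:8](C)(C)[CH:6]=O`

Take the bonds that have to be made and broken at N7, C5, C6 and C8, and read them off the reaction as drawn: `C=[C:5]([NH:7]N)[C:8](C)(C)[CH:6]=O>>C=[C:5]=[C:8](C)C.N[NH:7][CH:6]=O`. Sorted by what happens to the bonds, this step stands with steps that start from one molecule, from two public data sets, recomputed alike, in which likewise a carbon-nitrogen bond forms, a carbon-carbon bond breaks, a carbon-nitrogen bond breaks and a carbon-carbon single bond becomes a double bond. Of a structure only the changing bonds, and which of them have an atom in common, decide on membership; 10 non-hydrogen atoms is the largest member's size.

What do you have in the reactant? You have one open-chain molecule. C5 carries a terminal methylene group through a double bond, and it also carries N7, the inner nitrogen of a hydrazine unit: N7 holds one hydrogen and a terminal amino group. C5 is also bonded to C8, a quaternary carbon with two methyl groups. The remaining substituent on C8 is C6, the carbon of a formyl group. Which bonds change? N7-C6 forms. C8-C6 breaks, and N7-C5 breaks. C8-C5 rises to a double bond. At the saddle point, N7, C5, C8 and C6 form a ring of four atoms. What comes out? You get two molecules. One is an allene, where C5 now bears two double bonds and C8 bears a double bond and two methyl groups. The other is formylhydrazine, where C6 now bears N7 beside its oxygen and hydrogen.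

Gas phase, electronic energies, barriers from the minimum at the reactant end of the path; the geometries come from B3LYP-D3(BJ)/def2-SVP. Between B3LYP-D3(BJ)/def2-SVP and ωB97M-V/def2-TZVP this step's barrier moves by +4.9 kcal/mol: from 61.3 kcal/mol to 66.2 kcal/mol. Over 419 steps of the class, computed alike, that change has a median of +3.8 kcal/mol; its middle eight tenths run from +0.7 kcal/mol to +7.7 kcal/mol: this step lies inside that span. Here the allowance outweighs the class's median move, +3.8 kcal/mol; for a next step of this class computed alike, add the class's median to its barrier at B3LYP-D3(BJ)/def2-SVP and allow 3.9 kcal/mol either way for the barrier at ωB97M-V/def2-TZVP: it held in eight of ten or more of these steps. On this step itself the barrier at B3LYP-D3(BJ)/def2-SVP lies 4.9 kcal/mol from the one at ωB97M-V/def2-TZVP; the median added brings it to 65.1 kcal/mol, 1.1 kcal/mol away: within the allowance. The 419 steps counted include this step.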